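The trifluoromethyl member: `C/[C:2](C1OCCO1)=[S+:1]\[O-:7].FC(F)(F)[CH:8]=[CH2:6]>>C[C@:2]1(C2OCCO2)[S:1][O:7][C@H:8](C(F)(F)F)[CH2:6]1`

The formyl member: `C/[C:2](C1OCCO1)=[S+:1]\[O-:7].O=C[CH:8]=[CH2:6]>>C[C@:2]1(C2OCCO2)[S:1][O:7][C@H:8](C=O)[CH2:6]1`

Each of the two reactions drawn here, read from left to right, is a 1,3-dipolar cycloaddition of a sulfine (a thiocarbonyl oxide) to an alkene.

Same in both: the sulfine and everything it carries. Its carbon is C2, double-bonded to S1, and S1 holds O7, with a formal plus charge on S1 and a formal minus charge on O7. C2 also holds a methyl group and a five-membered acetal ring, whose two oxygens sit on the ring carbon bound to C2. The alkene partner is built alike in both as well: C6 is a terminal methylene, double-bonded to C8, and C8 has one hydrogen and one substituent.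

Bond changes, told once for both: two bonds form, C2-C6 and O7-C8. C2-S1 drops to a single bond, and C6-C8 drops to a single bond. S1 and O7 stay joined, and the drawn product has no formal charges.

The one thing changed between the members is the substituent on C8: a trifluoromethyl group in the trifluoromethyl member, a formyl group in the formyl member. It sits directly on C8, a reacting atom that carries the new bond to O7.

Each product is a saturated five-membered ring, running C2, S1, O7, C8, C6 and back to C2. C2 keeps its methyl group and acetal ring, C8 keeps its substituent, and both carbons are stereocentres as drawn.

All barriers here come from one level, B3LYP-D3(BJ)/def2-SVP, in the gas phase; at 1.0 kcal/mol or less a gap counts as too close to call; either member's barrier starts from the separated molecules; the geometries come from B3LYP-D3(BJ)/def2-SVP for both kinds of energy, the harmonic frequencies from the same level; the free energies are for 298.15 K, each molecule taken as an ideal gas at 1 atm; two freely moving molecules have become one body at the saddle point, which trades translation and rotation for vibration, and the free energy counts this trade where the electronic energy does not.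

In electronic energy one finds a barrier of 11.5 kcal/mol for the trifluoromethyl member and of 8.5 kcal/mol for the formyl member: the two lie 3.0 kcal/mol apart, and the formyl member has the lower barrier.

The trifluoromethyl member's barrier stands at 26.6 kcal/mol and the formyl member's at 23.5 kcal/mol in free energy; between the two lies a gap of 3.1 kcal/mol, the formyl member being the lower.

With the change of the kind of energy the trifluoromethyl member's barrier moves by +15.1 kcal/mol and the formyl member's by +15.0 kcal/mol; with its sign, as the formyl member's barrier less the trifluoromethyl member's, the gap reads -3.0 kcal/mol and then -3.1 kcal/mol: a move of 0.1 kcal/mol.

Across 436 counted pairs of 356 reactions in this class, the median size of a barrier's move is 14.8 kcal/mol, that of a gap's move 0.4 kcal/mol; 0.8 kcal/mol or less is the move of eight gaps in ten; of the 297 pairs whose gap is called in electronic energy, the order in free energy is the same in 245, the reverse in none and too close to call in 52; this pair is one of those counted.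

Turning to a further pair of the class, the gap in electronic energy stands for the gap in free energy, give or take 0.8 kcal/mol in eight cases of ten; the barriers themselves move at least twice as far: 14.8 kcal/mol in the median against 0.4 kcal/mol; these numbers leave aside how near the harmonic treatment comes to the truth.

With 0.1 kcal/mol, the move of this pair's gap lies within the allowance of 0.8 kcal/mol; the formyl member has the lower barrier in electronic energy and in free energy alike: the order holds.

How often such an estimate holds was counted on some computed cases of the class; for further cases it may hold less often.

The def2-SVP basis is too small for the bonds of oxidised sulfur. Outside that comparison, on the same geometries, the more reliable ωB97M-V/def2-TZVP gives electronic barriers of 23.3 kcal/mol for the trifluoromethyl member and 21.0 kcal/mol for the formyl member.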